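`O=C[C:2]1([O:9][CH:6]=O)C[CH2:7]1>>O=C[C:2](C[CH2:7][CH:6]=O)=[O:9]`

Read off the drawing, three bonds form or break: C7-C6 forms, C7-C2 breaks and C6-O9 breaks. The starting material is a cyclopropane whose quaternary ring carbon carries an aldehyde group and a formate ester; the product is an open chain with a ketone flanked by an aldehyde and a second aldehyde at the chain's other end. The formyl group leaves its oxygen for a ring methylene carbon while the three-membered ring opens.

Reactant end of the path, transition state, product end: in that order, the labelled atoms' IAO charges, at B3LYP-D3(BJ)/def2-SVP, in e: C7 -0.26, -0.31, -0.29; C2 0.14, 0.29, 0.34; O9 -0.33, -0.50, -0.37; C6 0.40, 0.33, 0.28.

O9 is the ester oxygen that links the formyl group to the ring in the starting material, and it is the ketone oxygen of the product; O9 is more negative at the transition state than at either end of the path: by 0.17 e than at the reactant end, by 0.13 e than at the product end. C2 is the quaternary ring carbon next to it, bearing the aldehyde group, and among the labelled atoms C2 has become more positive by 0.15 e on the way to the transition state, more than any other.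

Once more in the order reactant end of the path, transition state, product end, the bonds that change have these Wiberg orders (IAO basis, at B3LYP-D3(BJ)/def2-SVP): C7-C6 0.00, 0.38, 1.01; C7-C2 0.93, 0.41, 0.01; C6-O9 1.08, 0.40, 0.00; C2-O9 0.92, 1.22, 1.86.

C6 is the formyl carbon, held by the ester oxygen in the starting material and by the methylene carbon C7 in the product, and among the bonds that form or break the one furthest along at the transition state is C6-O9, which breaks, at 63% of its change in bond order; the one least far along is C7-C6, which forms, at 37%. Over the bonds that form or break (C7-C6, C7-C2 and C6-O9), and not over those that only change their order, the synchronicity at the transition state comes to 0.86; at 1 all of them would have gone through the same share of their change in bond order.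

Reactant end of the path, transition state, product end: in that order, the sum of the Wiberg orders of the changing bonds that end at one atom: O9 (C6-O9 and C2-O9): 2.00, 1.62, 1.86, the transition state's the lowest of the three; C2 (C7-C2 and C2-O9): 1.85, 1.63, 1.87, the transition state's the lowest of the three.

Lowest at the transition state, by 0.10 or more against both ends, in 95, neither lowest nor highest by that much in 5, highest in 0: that is how the sum of the orders of an atom's changing bonds stands in every 100 labelled atoms, in the steps computed for this set as this one was, that have two or more such bonds and are more negative at the transition state than at either end of the path; O9 is among the 95 with the lowest sum at the transition state.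

For this formyl transfer through a ring of four reacting atoms, the calculation gives a barrier in electronic energy above the minimum at the reactant end of the path at ωB97M-V/def2-TZVP//B3LYP-D3(BJ)/def2-SVP in the gas phase that comes to 68.5 kcal/mol.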